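When `[CH2:2]=[N+:4]([O-:7])CC` meets `[CH:5]#[C:6]CCOC`, which alkyne carbon ends up bonded to oxygen?

Draw the two molecules side by side and the problem is plain. The molecule with the nitrogen has a methylene end, C2, double-bonded to a positively charged nitrogen, N4, which also carries an ethyl group and a negatively charged oxygen, O7. The three atoms C2, N4 and O7 make a chain with a carbon at one end and an oxygen at the other. The alkyne has a triple bond between C5 and C6. C5 carries a hydrogen, and C6 carries a two-carbon chain ending in a methoxy group.

Lay the ends of the three-atom chain across the triple bond and a ring of five atoms closes. Two bonds form, every atom of both molecules stays in the product, and there are two ways to pair the ends.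

One way is `CC[N+:4](=[CH2:2])[O-:7].COCC[C:6]#[CH:5]>>CC[N:4]1[CH2:2][CH:5]=[C:6](CCOC)[O:7]1`. Here C2-C5 forms and O7-C6 forms, and the product is `CC[N:4]1[CH2:2][CH:5]=[C:6](CCOC)[O:7]1`. Walking round this ring gives O7, N4, C2, C5, C6 and back to O7, with the side chain on the ring carbon bonded to oxygen. This is the substituted carbon at oxygen path.

The other way is `CC[N+:4](=[CH2:2])[O-:7].COCC[C:6]#[CH:5]>>CC[N:4]1[CH2:2][C:6](CCOC)=[CH:5][O:7]1`. Here C2-C6 forms and O7-C5 forms, and the product is `CC[N:4]1[CH2:2][C:6](CCOC)=[CH:5][O:7]1`. Walking round this ring gives O7, N4, C2, C6, C5 and back to O7, with the side chain on the ring carbon bonded to C2 and the hydrogen-bearing carbon bonded to oxygen. This is the substituted carbon at carbon path.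

The bookkeeping is shared. On either path C2-N4 drops to a single bond, and the two alkyne carbons end up joined by a double bond. The ethyl group stays on N4, and the methoxy chain stays as drawn. The two products are isomers, and the placing of the side chain is all that tells them apart.

That leaves several things open. How far have the new bonds come at each transition state? How high is each barrier? Where do the two transition states part company, and how do the two rings compare as products?

To follow the bonds we need a definition: by bond order is meant the Wiberg bond order in the IAO basis, at B3LYP-D3(BJ)/def2-SVP. Take the pairing of C2 with C5 and O7 with C6. C2-C5 stands at 35% of its change in bond order at the transition state of the substituted carbon at oxygen path, and O7-C6 stands at 26% of its change in bond order. Now the rival pairing, C2 with C6 and O7 with C5. C2-C6 stands at 35% of its change in bond order at the transition state of the substituted carbon at carbon path, and O7-C5 stands at 30% of its change in bond order.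

Now the energies, and one convention covers them: the level is ωB97M-V/def2-TZVP//B3LYP-D3(BJ)/def2-SVP in the gas phase, the energies are given in electronic energy and a barrier is counted from the separated molecules, unless something else is named. What does it take to reach these two transition states? Going from the substituted carbon at oxygen path to the substituted carbon at carbon path raises the barrier in electronic energy above the separated molecules at ωB97M-V/def2-TZVP//B3LYP-D3(BJ)/def2-SVP in the gas phase by 1.9 kcal/mol, from 14.0 kcal/mol to 15.9 kcal/mol. Between the two rivals, the substituted carbon at oxygen path is favoured over the substituted carbon at carbon path, of the paths computed.

Where on the way from the starting molecules to the ring do the transition states stand? The transition state is early in both paths. How much bond making has happened by then, counted over both new bonds? The mean share of their change in bond order that the two forming bonds have made at the transition state of the substituted carbon at oxygen path, 31%, and that at the transition state of the substituted carbon at carbon path, 32%, are about the same. How evenly do the two new bonds share the change on each path? The synchronicity at the transition state of the substituted carbon at oxygen path, 0.85, is smaller than that at the transition state of the substituted carbon at carbon path, 0.92.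

And the two rings themselves, measured against the starting molecules? The reaction energy in electronic energy between the separate, relaxed molecules of the two sides at ωB97M-V/def2-TZVP//B3LYP-D3(BJ)/def2-SVP in the gas phase on the substituted carbon at oxygen path, -50.9 kcal/mol, is lower than that on the substituted carbon at carbon path, -48.1 kcal/mol.

One comparison remains. What do the two barriers look like with the method used for the geometries? The barrier in electronic energy above the separated molecules at B3LYP-D3(BJ)/def2-SVP in the gas phase on the substituted carbon at oxygen path, 8.9 kcal/mol, and that on the substituted carbon at carbon path, 9.4 kcal/mol, are about the same.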